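`C[C:7]1=[CH:2][CH:9]=[C:8](c2c(F)c(F)c(F)c(F)c2F)[CH2:1][S:4](=O)(=O)[CH2:5]1`

The bonds to reckon with are C1-S4 and C5-S4, the two that break in `C[C:7]1=[CH:2][CH:9]=[C:8](c2c(F)c(F)c(F)c(F)c2F)[CH2:1][S:4](=O)(=O)[CH2:5]1>>C[C:7](/[CH:2]=[CH:9]\[C:8](c1c(F)c(F)c(F)c(F)c1F)=[CH2:1])=[CH2:5].O=[S:4]=O`. The drawing marks no bond as forming between atoms that were apart. S4 leaves with both its oxygen atoms, and what stays behind has to rewrite its carbon chain. C1-C8 rises to a double bond, C7-C5 rises to a double bond, and C9-C2 rises to a double bond. Meanwhile C8-C9 drops to a single bond and C2-C7 drops to a single bond. The ring as drawn has seven atoms, one of them sulfur, and it opens into a chain. A methyl group stands on C7 and a pentafluorophenyl group on C8.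

The step drawn here, read from left to right, is a cheletropic loss of sulfur dioxide from a 2,7-dihydrothiepine 1,1-dioxide to a hexa-1,3,5-triene whose middle double bond is cis along the chain.

A sceptic wants three things settled before trusting any figure for this step. How high does the saddle point stand? From which point is that height counted? And what happens to the height when the same structures go to another level of theory?

Any height needs its terms stated: unless something else is named, an energy here is an electronic energy at ωB97M-V/def2-TZVP on geometries from B3LYP-D3(BJ)/def2-SVP in the gas phase, and a barrier is counted from the reactant at its lowest located minimum. The saddle point of this step stands at a 38.3 kcal/mol barrier in electronic energy above the reactant at its lowest located minimum at ωB97M-V/def2-TZVP//B3LYP-D3(BJ)/def2-SVP in the gas phase.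

What of the starting point? One candidate has just been used, and the path offers another: the minimum that it reaches at its own reactant end. That point gives a 36.1 kcal/mol barrier in electronic energy above the minimum at the reactant end of the path at ωB97M-V/def2-TZVP//B3LYP-D3(BJ)/def2-SVP in the gas phase.

Now keep the structures and change the level: what comes out? Side by side, the barrier in electronic energy above the reactant at its lowest located minimum in the gas phase, always with the saddle point and the minima on both sides as optimised at B3LYP-D3(BJ)/def2-SVP, comes to 21.9 kcal/mol at B3LYP-D3(BJ)/def2-SVP, 31.7 kcal/mol at M06-2X/6-311+G(d,p), 35.4 kcal/mol at PBE0-D3(BJ)/def2-TZVP, 32.5 kcal/mol at ωB97X-D/6-311+G(d,p) and 38.3 kcal/mol at ωB97M-V/def2-TZVP. A careful reader also asks for the differences, each taken against the level that produced the geometry. Going from B3LYP-D3(BJ)/def2-SVP to M06-2X/6-311+G(d,p)//B3LYP-D3(BJ)/def2-SVP, in electronic energy in the gas phase, raises the barrier, counted from the reactant at its lowest located minimum, by 9.8 kcal/mol. Turning to the next level, going from B3LYP-D3(BJ)/def2-SVP to PBE0-D3(BJ)/def2-TZVP//B3LYP-D3(BJ)/def2-SVP, in electronic energy in the gas phase, raises the barrier, counted from the reactant at its lowest located minimum, by 13.5 kcal/mol. For the third comparison, going from B3LYP-D3(BJ)/def2-SVP to ωB97X-D/6-311+G(d,p)//B3LYP-D3(BJ)/def2-SVP, in electronic energy in the gas phase, raises the barrier, counted from the reactant at its lowest located minimum, by 10.6 kcal/mol.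

Where does the step lead? The products are `C=C(C)/C=C\C(=C)c1c(F)c(F)c(F)c(F)c1F` and `O=S=O`. The step ends with a 19.7 kcal/mol reaction energy in electronic energy between the minima at the two ends of the path at ωB97M-V/def2-TZVP//B3LYP-D3(BJ)/def2-SVP in the gas phase. The path also carries an 11.1 kcal/mol reaction energy in electronic energy between the minima at the two ends of the path at B3LYP-D3(BJ)/def2-SVP in the gas phase.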